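How high is the barrier when an iridium hydride hands its hydrogens to a ketone? Here is the step: `CCSc1sc(C(=O)OC)c2c1[C:3](=[O:4])CCC2.[IrH+:7]<-1<-2<-3<-45(<-[cH]6[cH-]4[cH]3[cH]2[cH]61)<-[NH:6](C)CC[O:5]5>>CCSc1sc(C(=O)OC)c2c1[C@H:3]([OH:4])CCC2.[Ir+:7]<-1<-2<-3<-45(<-[cH]6[cH]1[cH-]2[cH]4[cH]36)[N:6](C)CC[O:5]5`. The ketone is a thiophene fused to a six-membered ring, with O4 on the carbonyl carbon C3, an ethylthio group on one thiophene carbon and a methyl ester on the other carbon beside sulfur. On the metal side, Ir7 holds hydride H7 and N6, which carries H6 and a methyl group, and a carbon chain runs from N6 to O5. The ligands of Ir7 at the start include cyclopentadienyl and an amino alkoxide. The charges drawn on the metal and on its ring cancel, and the complex is neutral. The two molecules make up a single complex at the start and at the end. In kind, the step is a transfer of two hydrogens, one from iridium and one from nitrogen, to a carbonyl group. As the drawing has it, C3-H7 and O4-H6 form while Ir7-H7 and N6-H6 break. A neural network potential named OrbMol v2 provided the energies and structures. In the arrangement computed, the aromatic ring on C3 faces the ring ligand of Ir7.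

The forecaster saw the structures, the type of step, the method and a remark on the start, but no number. The forecaster read the step as one concerted outer-sphere move, with hydride H7 going from the metal to C3 while the acidic proton H6 went from N6 to O4. It took the start to hold a hydrogen bond from N6-H6 to O4 already, leaving little of the barrier to the work of bringing the partners together. It judged the bare ring a weaker donor than a fully methylated one, yet reasoned that the neutral metal and its anionic alkoxide pushed electron density onto H7, and that the small ring left the approach open. It judged the carbonyl poorly electrophilic, conjugated with the thiophene and fed by the ethylthio group, which also crowded C3, while the distant ester withdrew only a little. With some help from the contact between the aromatic ring and the ring ligand, the forecaster settled on a modest barrier. It saw the product losing that conjugation and leaving a strongly basic amido alkoxide, only partly rescued by donation from the nitrogen lone pair to the metal and by hydrogen bonding from the new alcohol, and it called the step mildly uphill. It reasoned that an uphill step implied a somewhat late saddle point, with C3-H7 well on its way to a full bond and Ir7-H7 only somewhat stretched.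

Now to the results. OrbMol v2 was fitted to ωB97M-V/def2-TZVPD, and a small network trained at this level on like steps corrected its electronic energies. Electronic energies contain no zero-point energy, and a hydrogen moves in this step. Values are gas-phase electronic energy, measured from the first minimum. This step carries a barrier of 28.5 kcal/mol. The start is one located arrangement of the partners, in one conformer, which need not be the lowest. For the barrier the guess stood at 10.0 kcal/mol, 18.5 kcal/mol too low. The step ends 12.7 kcal/mol above its start. For end minus start the forecast came to 4.0 kcal/mol, 8.7 kcal/mol too low. The end state faces a barrier that comes to 15.8 kcal/mol for the way back.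

The metal side comes first. Ir7-H7 is 1.59 Å in the first minimum and 1.90 Å at the transition state. The guess of 1.75 Å for Ir7-H7 in the transition structure was 0.15 Å too short. The carbon side of the hydride comes next. C3-H7 goes from 1.22 Å at the transition state to 1.10 Å in the second minimum. On C3-H7 at the saddle point the forecaster named 1.50 Å, which is 0.28 Å too long. At the saddle point the hydride lies nearer to carbon than to the metal but still bridges both, and the proton is on the move. Now the proton. N6-H6 is 1.02 Å in the first minimum and 1.21 Å in the transition state. The angle N6-H6-O4 is 169° at the saddle point. The saddle-point length of O4-H6 is left out, as the method fixes it less well. In the second minimum O4-H6 measures 0.98 Å. The rest of the frame moves as well. In the first minimum O4-C3 is 1.22 Å, at the transition state 1.33 Å, in the second minimum 1.41 Å. In the first minimum Ir7-N6 is 2.14 Å, at the transition state 2.08 Å, in the second minimum 1.94 Å. In the first minimum Ir7-O5 is 2.04 Å, at the saddle point 2.00 Å, in the second minimum 1.96 Å.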